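Student: What happens, step by step along the path, in `C[N+:1](=[CH2:4])[N-:5]C(=O)C(F)(F)F.CCC[CH:7]=[CH2:8]>>CCC[C@@H:7]1[CH2:4][N:1](C)[N:5](C(=O)C(F)(F)F)[CH2:8]1`?

Tutor: Let us take the bonds at the start. C4-C7 and N5-C8 have to be made. C4-N1 drops to a single bond, and C7-C8 drops to a single bond. The step drawn here, read from left to right, is a 1,3-dipolar cycloaddition of an azomethine imine to an alkene.

Now read the two partners atom by atom. In `C[N+:1](=[CH2:4])[N-:5]C(=O)C(F)(F)F`, N1 carries the positive formal charge, a methyl group and the double bond to the methylene carbon C4. Its neighbour N5 carries the negative formal charge and a carbonyl group, and that carbonyl carbon bears a trifluoromethyl group. In `CCC[CH:7]=[CH2:8]`, C7 carries the propyl group and C8 is the methylene end of the double bond. C4 joins C7 and N5 joins C8, so a ring closes through C7, C4, N1, N5 and C8. The drawn product `CCC[C@@H:7]1[CH2:4][N:1](C)[N:5](C(=O)C(F)(F)F)[CH2:8]1` has a five-membered ring with its two nitrogens side by side. Both nitrogens are free of formal charge there, N1 keeps its methyl group, N5 keeps its carbonyl group, and C7 is a stereocentre that holds the propyl group.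

All of that comes from the drawing alone. For energies and bond orders we have to turn to the calculation, and two conventions apply from here on: energies are given in electronic energy at B3LYP-D3(BJ)/def2-SVP in the gas phase and a barrier is counted from the complex of the two partners, unless something else is named, and bond orders are Wiberg bond orders in the IAO basis.

Now walk with me from the reactant end of the path. Along the path the bonds change in one stage. The computed transition state has the endo shape.

Where does the transition state lie on the path? The transition state is reached at 43% of the stretch of the path in which the bonds change. Look at the atom pairs C4, C7 and N5, C8 at that spot: 43% of the way along the stretch of the path in which the bonds change, the electronic energy at B3LYP-D3(BJ)/def2-SVP in the gas phase lies 7.8 kcal/mol above the complex of the two partners; C4-C7 measures 2.19 Å (bond order 0.36), N5-C8 measures 2.29 Å (0.27).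

How high is the barrier at that spot? The climb comes out as a 7.8 kcal/mol barrier at B3LYP-D3(BJ)/def2-SVP in the gas phase, in electronic energy, above the complex of the two partners. Beside it stands a 12.2 kcal/mol barrier at ωB97M-V/def2-TZVP//B3LYP-D3(BJ)/def2-SVP in the gas phase, in electronic energy, above the complex of the two partners.

How far have the two forming bonds come at the transition state? At the transition state the two forming bonds stand, on average, at 31% of their change in bond order; under 40% counts as early and over 60% as late, so it is early; the per cent of the stretch measures something else, the place on the way.

Then return to C4-C7 and N5-C8 at the next point of the path. 74% of the way along the stretch of the path in which the bonds change, the electronic energy at B3LYP-D3(BJ)/def2-SVP in the gas phase lies 6.1 kcal/mol below the complex of the two partners; C4-C7 measures 1.72 Å (bond order 0.84), N5-C8 measures 2.00 Å (0.64).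

The point at 74% of that stretch is not the path's end: its energy stands 32.2 kcal/mol above the minimum at the product end of the path. The calculation gives a reaction energy of -38.3 kcal/mol at B3LYP-D3(BJ)/def2-SVP in the gas phase, in electronic energy, between the minima at the two ends of the path.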